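`C[B:3](C)[CH2:9][C:5](C1CC1)=[O:1]`

B3-O1 has to form and B3-C9 has to break in `C[B:3](C)[CH2:9][C:5](C1CC1)=[O:1]>>C[B:3](C)[O:1][C:5](C1CC1)=[CH2:9]`. The step drawn here, read from left to right, is a 1,3-shift of boron from carbon to oxygen in an alpha-boryl ketone. The reactant is a neutral molecule with no formal charges on any atom. Its boron, B3, has three bonds, all of them to carbon: two go to methyl groups and the third goes to C9. C9 is a methylene carbon with two hydrogens, and it links B3 to the carbonyl carbon C5. C5 has three neighbours: O1, held by a double bond; C9, held by a single bond; and a cyclopropyl group, attached through one of the three carbons of its ring. O1 is bonded to C5 alone. The four reacting atoms thus form an open chain as drawn, with B3 at one end, O1 at the other, and C9 and C5 between them. The boron has to pass from one end of that chain to the other. B3-C9 breaks and the new bond B3-O1 forms. C5-O1 drops to a single bond, and C9-C5 rises to a double bond. The two methyl groups on boron, the two hydrogens on C9 and the cyclopropyl ring stay as they are in the drawing, and no hydrogen changes place, so reactant and product are isomers. In the product, B3 bears its two methyl groups and O1, O1 bridges B3 and C5, and C9 is a terminal methylene carbon double-bonded to C5. Gas phase, electronic energies, barriers from the reactant at its lowest located minimum; the geometries come from B3LYP-D3(BJ)/def2-SVP. From B3LYP-D3(BJ)/def2-SVP to B3LYP-D3(BJ)/def2-TZVP this step's barrier goes from 11.1 kcal/mol to 12.3 kcal/mol: by +1.2 kcal/mol. The class's own record, 50 steps computed alike: a median move of +1.4 kcal/mol, eight of ten from +0.7 kcal/mol to +1.7 kcal/mol: this step lies inside that span. In eight of ten or more of these steps the class's median, added to the barrier at B3LYP-D3(BJ)/def2-SVP, gave the barrier at B3LYP-D3(BJ)/def2-TZVP to within 0.7 kcal/mol: on a next step of the class computed alike allow for that much. For this step too the sum came within the allowance: 12.5 kcal/mol, 0.2 kcal/mol from its barrier at B3LYP-D3(BJ)/def2-TZVP; with nothing added the two barriers lie 1.2 kcal/mol apart; this step is itself among the 50 steps counted.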